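Reading the drawing: in the ketene `CO[CH:2]=[C:5]=O` a methoxy group sits on C2, which also bears one hydrogen, and C5 carries the ketene oxygen. In the other partner, `[CH:1]1=[CH:6]OCCC1`, the ring oxygen sits on C6 and a ring methylene sits on C1, and each of these two carbons bears one hydrogen. Of the four reacting carbons, C1 alone has no oxygen on it. With labels, the step is `CO[CH:2]=[C:5]=O.C1CO[CH:6]=[CH:1]C1>>CO[C@@H:2]1[C:5](=O)[C@H:6]2OCCC[C@@H:1]12`.

As drawn, from left to right, this step is a [2+2] cycloaddition of a ketene with an alkene to a cyclobutanone.

The second partner is dihydropyran, a six-membered ring with one oxygen and one double bond. That double bond is C6-C1, and its counterpart in the ketene is C2-C5. The product side holds one molecule, a cyclobutanone fused to a tetrahydropyran ring. C2-C1 forms, and C5-C6 forms. C2-C5 drops to a single bond, and C6-C1 drops to a single bond. The four-membered ring runs C2, C5, C6, C1, with C5 as its ketone carbon. C6 and C1 are shared by the two rings. The product is drawn with defined stereocentres at C2, C6 and C1.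

The geometries come from B3LYP-D3(BJ)/def2-SVP and stay the same at both levels; electronic energies in the gas phase are used throughout; each reaction energy is taken between the separate, relaxed molecules of the two sides. For this step the calculation gives a reaction energy of -23.9 kcal/mol at B3LYP/def2-SVP and of -30.2 kcal/mol at B3LYP-D3(BJ)/def2-SVP: a shift of -6.3 kcal/mol. Over 85 counted steps of this class, the shift has its median at -6.2 kcal/mol; -7.5 kcal/mol to -5.0 kcal/mol holds eight of ten; this step is among those counted and lies inside that span. On a further step of the class, take 6.2 kcal/mol off the value at B3LYP/def2-SVP, and the result estimates that step's reaction energy at B3LYP-D3(BJ)/def2-SVP, usually to within 1.3 kcal/mol, as far as that span reaches from the median; such a margin covers the move from one level to the other and says nothing of the error left at the second. This step by the rule: -23.9 kcal/mol less 6.2 kcal/mol comes to -30.1 kcal/mol; the value computed at B3LYP-D3(BJ)/def2-SVP is -30.2 kcal/mol, 0.1 kcal/mol away, inside the margin.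

How often such an estimate holds was counted on some computed cases of the class; for further cases it may hold less often.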